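The step is drawn here: `[Pd:2]([Cl:4])(<-[P:5](c1ccccc1-c1c(cccc1OC)OC)(C1CCCCC1)C1CCCCC1)[CH2:1][CH2:3]c1cccc(C#N)c1-c1ccc2c(c1)[nH]c(=O)[nH]2>>[PdH:2]<-1(<-[P:5](C2CCCCC2)(C2CCCCC2)c2c(-c3c(OC)cccc3OC)cccc2)([Cl:4])<-[CH2:1]=[CH:3]1c1c(-c2cc3c([nH]c(=O)[nH]3)cc2)c(ccc1)C#N` At its far end lies a cyclic urea fused to a benzene ring. That unit joins a second benzene ring, which carries a nitrile on one side of the join and C3 on the other. C3 bears H3 and leads through C1 to Pd2. An arrow shows a ligand atom that lends electrons to the metal, and neighbouring carbons with arrows are held side-on as one unit. The change drawn is a beta-hydride elimination at palladium. By the drawing, Pd2-H3 forms, and C3-H3 breaks; C3 joins Pd2 as part of the bound alkene. Geometries and energies stem from OrbMol v2, which is a neural network potential. At the start Pd2 bears a dimethoxybiphenylyl dicyclohexylphosphine and chloride. Though it is not drawn, at the start H3 and C3 are already held by Pd2, an agostic contact. On Pd2, C1 lies opposite P5 at the start and the former H3 opposite Cl4 at the end; forms with the ligands rearranged were not examined. This is one step of the cycle, from a complex taken as formed.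

A blind forecast was given the drawing, the type of step and a note on the start, and no number. Its author reasoned that the hold on a neutral, electron-poor metal had already done much of the geometric work, leaving mainly a slide of H3 onto Pd2 and a small barrier. The chloride, a weak donor, would welcome a strong hydride opposite it, while turning C1 into a weaker alkene donor would relieve its strained position opposite the phosphine. The forecaster judged the benzylic carbon-hydrogen bond weakened and the new alkene conjugated with the ring, though the ortho aryl group twisted that ring and limited the gain, and the nitrile made the alkene a better acceptor. The bulky phosphine favoured a compact alkene hydride, with crowding costing a little. The product was still placed slightly uphill, as an agostic alkyl usually lies just below its alkene hydride. The saddle was expected late, with Pd2-H3 almost a finished hydride and C3-H3 largely broken.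

OrbMol v2 was fitted to ωB97M-V/def2-TZVPD, and a small network taught at this level on like steps corrected the electronic energies. The electronic energies include no zero-point energy, and a hydrogen moves in this step. Barriers start from the starting form, in gas-phase electronic energy, unless noted. The path crosses a 1.4 kcal/mol barrier in electronic energy. The path started from a single starting conformer. The guess for the barrier in electronic energy, 6.0 kcal/mol, proved 4.6 kcal/mol too high. The thermal treatment gives a free energy barrier of 1.1 kcal/mol at 298 K and one atmosphere (low modes after Grimme). The thermal terms were taken from the uncorrected potential. Counted from the start, the final form is 5.4 kcal/mol lower in electronic energy. The guess for end minus start in electronic energy, 3.0 kcal/mol, came out 8.4 kcal/mol too high. The free energy of the step at 298 K comes to -5.5 kcal/mol. One barrier of the step, forward or back, lies near the method's error.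

In the geometry, before the step C3-H3 is 1.21 Å, at the transition state 1.62 Å. For C3-H3 in the transition structure the forecast stood at 1.50 Å, 0.12 Å too short. Pd2-H3 moves from 1.57 Å in the transition state to 1.53 Å after the step. For Pd2-H3 at the transition state the guess was 1.62 Å, 0.05 Å too long. Pd2-C3 is 2.32 Å before the step and 2.27 Å in the transition state. Pd2-C1 is 2.00 Å before the step, 2.11 Å in the transition structure and 2.32 Å after the step. C1-C3 goes from 1.47 Å through 1.40 Å in the transition structure to 1.35 Å. Before the step Pd2-P5 is 2.40 Å, at the transition state 2.34 Å, after the step 2.25 Å. Pd2-Cl4 runs from 2.34 Å before the step to 2.39 Å at the transition state and to 2.43 Å after the step.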